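The question: in the step `CC(C)C=[C:7]=[O:8].C[C:1](F)=[C:9]=O>>CC(C)/C=[C:7]1/[O:8][C:9](=O)[C@@:1]1(C)F`, how far along its path does the saddle point lie, how does that go with the reaction energy, and where does this step stand among its like?

Two bonds have to be made between the two molecules: C1-C7 forms, and C9-O8 forms. None of the bonds between the labelled atoms has to be broken outright: C1-C9 drops to a single bond, and C7-O8 drops to a single bond. The step drawn here, read from left to right, is a [2+2] cycloaddition of two ketenes to a 4-alkylidene beta-lactone (the diketene type).

One reactant, `CC(C)C=[C:7]=[O:8]`, is a ketene with C7 as its central carbon and O8 as its oxygen. C7 is joined to O8 by a double bond and to an unlabelled carbon by another double bond. That unlabelled carbon carries one hydrogen and an isopropyl group, so the isopropyl group stands next to the reacting atom C7 and not on it. C7 itself bears nothing beyond these two neighbours, and O8 bears nothing beyond C7.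

The other reactant, `C[C:1](F)=[C:9]=O`, is also a ketene, with C9 as its central carbon. C9 is double-bonded to C1 and to an unlabelled oxygen. C1 is the end carbon of this ketene, and it bears a methyl group and a fluorine atom directly. The reacting atom C1 is therefore the one that carries substituents of its own.

In the product, `CC(C)/C=[C:7]1/[O:8][C:9](=O)[C@@:1]1(C)F`, the atoms C1, C7, O8 and C9 make up one four-membered ring. Going round it, C1 is bonded to C7, C7 to O8, O8 to C9, and C9 back to C1. Each reactant gives two atoms to this ring: C7 and O8 from the one, C1 and C9 from the other. The end carbon C1 is joined to the central carbon C7, and the central carbon C9 is joined to the oxygen O8.

C1 now has four single bonds, to the methyl group, the fluorine atom, C7 and C9, and it is drawn as a stereocentre. C7 keeps its double bond to the carbon bearing the isopropyl group, and that double bond now stands outside the ring. C9 keeps its double bond to the unlabelled oxygen, which also stands outside the ring. O8 is the ring oxygen, with single bonds to C7 and C9.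

Counted from the complex of the two partners, the energies are electronic, at B3LYP-D3(BJ)/def2-SVP in the gas phase; how far a bond has come is measured by the share made of its change in Wiberg bond order from end to end of the path. 21.5 kcal/mol up to the saddle point, -34.3 kcal/mol from end to end of the path. The saddle point has C1-C7 at 2.03 Å (bond order 0.37) and C9-O8 at 2.22 Å (bond order 0.17). On the mean the two forming bonds have come 28% of their way at the saddle point; the 251 steps of its class computed alike show a median of 33%, eight of ten between 26% and 44%: this step lies inside that span. Halved at the median of their reaction energies, -30.8 kcal/mol, these steps show a median of 28% at the saddle points of the more downhill half and of 39% in the other half: in this class the bonds have come less far at the saddle points of the more downhill steps; this step is of the more downhill half. Three classes, computed alike and ordered by their median reaction energies, each with that median and, behind it, the median of how far the bonds have come at its saddle points: a 1,3-dipolar cycloaddition of an azomethine ylide to an alkyne, 123 steps: -67.2 kcal/mol, 21%; this step's class, 251 steps: -30.8 kcal/mol, 33%; a 1,3-dipolar cycloaddition of nitrous oxide to an alkene, 71 steps: +0.9 kcal/mol, 42%. Over the steps of this step's class the bond in C1-C7's place is the further along at the saddle point in 97 of every 100, the one in C9-O8's place in 0; in 3 the two are level or no call can be made; in this step C1-C7 is the further along. In this step's class the bonds have come within 11 points of the class's median in eight of ten or more of the steps: so much to allow for on a next step of the class; less far the more downhill that next step is. At the more reliable ωB97M-V/def2-TZVP the median reaction energy for the 1,3-dipolar cycloaddition of nitrous oxide to an alkene would be about -5 kcal/mol in place of +0.9 kcal/mol, so over half of the steps counted for it are downhill, not uphill.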